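`O=C(Nc1ccc(cc1)Cl)[C:7](c1ccc(cc1Cl)Cl)=[CH2:8].F[C:6](F)F`

How high is the barrier for the trifluoromethyl radical adding at C8 of this substrate? I write the step down: `O=C(Nc1ccc(cc1)Cl)[C:7](c1ccc(cc1Cl)Cl)=[CH2:8].F[C:6](F)F>>Clc1cc(ccc1[C:7](C(=O)Nc1ccc(Cl)cc1)[CH2:8][C:6](F)(F)F)Cl`. What happens here is an attack of a carbon radical on the unsubstituted end of an alkene that bears a carbonyl group.

I read the left side. C7 and C8 share a double bond. C8 is the methylene carbon. C7 carries a carbonyl carbon and a phenyl ring with two chlorines. That carbonyl carbon also bears a nitrogen, and the nitrogen bears a second ring with one chlorine. C6 carries three fluorines and the unpaired electron.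

Now the right side. C8-C6 is a new bond. C8-C7 drops to a single bond. Nothing breaks. In the product as drawn, C7 holds the unpaired electron.

Two questions are open. How long is the forming bond at the saddle point? How much has the double bond changed there?

I take the pictures one at a time. The reactant has C8-C7 measuring 1.33 Å at the path's start. The transition state has C8-C6 measuring 2.50 Å in the transition state, beside a C8-C7 length of 1.34 Å at the saddle. The product has C8-C6 of length 1.52 Å in the path's last minimum, beside a C8-C7 distance of 1.50 Å at the path's product end.

I turn to the energy: barriers start from the two partners' complex, as gas-phase free energy (1 atm, 298 K, low modes treated after Grimme). Behind both energies and geometries stands a neural network potential named OrbMol v2.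

Now my opening question. This step has a barrier that comes to 2.6 kcal/mol. One arrangement and conformer of the partners was followed, and a lower one may exist.

Where does the step finish? The computation yields a reaction energy of -37.6 kcal/mol from the first minimum to the last. The potential was trained to match ωB97M-V with def2-TZVPD.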